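`C=C(C)[CH:2]=[N+:7]=[N-:5].C[N:6]=[CH2:15]>>C=C(C)[CH:2]1[N:7]=[N:5][N:6](C)[CH2:15]1` is the first reaction and `[NH:10]=[CH2:8].C=[C:9]=[N:3][NH:13]O>>C=[C:9](/[N:3]=[N:13]\O)[CH2:8][NH2:10]` is the second. Which has the higher barrier, the ring closure of a diazo compound with an imine or the addition of an imine in which a hydrogen passes from nitrogen to nitrogen, and does the answer stay the same from electronic energy to free energy?

The first reaction starts from two molecules. One is a diazo compound, `C=C(C)[CH:2]=[N+:7]=[N-:5]`. Its carbon C2 bears one hydrogen and an isopropenyl group, which is a carbon with a methylene end and a methyl group. C2 is drawn with a double bond to N7, which carries a formal positive charge. N7 is drawn with a double bond to the terminal N5, which carries a formal negative charge. The other molecule is an imine, `C[N:6]=[CH2:15]`: a methylene carbon, C15, double-bonded to N6, with a methyl group on N6.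

Two bonds are new here. C2-C15 forms between the diazo carbon and the methylene carbon of the imine. N6-N5 forms between the imine nitrogen and the terminal nitrogen. C15-N6 drops to a single bond, and C2-N7 drops to a single bond. N7 and N5 are drawn with a double bond on both sides of the arrow.

The product, `C=C(C)[CH:2]1[N:7]=[N:5][N:6](C)[CH2:15]1`, is a ring of five atoms: C2, N7, N5, N6 and C15 in turn. The formal charges are gone. The isopropenyl group still stands on C2 and the methyl group on N6. Every hydrogen stays on the atom that held it at the start. At the saddle point the reacting atoms lie in a ring of five atoms.

The second reaction also starts from two molecules. Its imine is `[NH:10]=[CH2:8]`, a methylene carbon C8 double-bonded to N10, and N10 bears one hydrogen. The partner is `C=[C:9]=[N:3][NH:13]O`. There a methylene end is double-bonded to C9, and C9 is in turn double-bonded to N3, which puts two double bonds on one carbon. N3 is singly bonded to N13, and N13 bears a hydroxyl group and the hydrogen H13.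

Here C8-C9 forms between the methylene carbon of the imine and the central carbon of the partner. N10-H13 forms at the imine nitrogen, and N13-H13 breaks. C8-N10 drops to a single bond, C9-N3 drops to a single bond, and N13-N3 rises to a double bond. At the saddle point the reacting atoms lie in a ring of six atoms: C8, C9, N3, N13, H13 and N10.

The product, `C=[C:9](/[N:3]=[N:13]\O)[CH2:8][NH2:10]`, is an open chain. C9 keeps its double bond to the methylene end. It now bears C8, and N10 on C8 has become an amino group with two hydrogens. C9 also bears N3, which is double-bonded to N13, and N13 keeps its hydroxyl group.

Some features are shared. Each reaction uses an imine with a methylene end; in each the imine carbon takes a new bond to carbon, the imine nitrogen takes a new bond too, and the imine double bond becomes single. Each product holds a nitrogen-nitrogen double bond. Other features are not shared. One product is a ring and the other a chain. One starting pair carries formal charges and the other a hydroxyl group. One imine nitrogen bears a methyl group and the other a hydrogen.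

The bonds to hydrogen can be counted off the drawings. The diazo compound has six and its imine five, eleven in all. The unsubstituted imine has three and its partner four, seven in all.

On the atoms at the changing bonds, one or more of the bonds that form or break in the second reaction end at a hydrogen atom, in the first reaction none does; both start from two molecules and end as one.

All barriers here stand at ωB97M-V/def2-TZVP on geometries from B3LYP-D3(BJ)/def2-SVP in the gas phase; each barrier is counted from the separated molecules. Zero-point and thermal terms come from a frequency calculation at B3LYP-D3(BJ)/def2-SVP, at 298.15 K.

From electronic energy to free energy, the first reaction's barrier in kcal/mol reads 17.7 (electronic energy), 19.5 (zero-point energy added), 18.6 (enthalpy), 31.7 (free energy, harmonic, 1 atm), 30.2 (free energy, low modes after Grimme, 1 M).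

The second reaction's barrier in kcal/mol: electronic energy 20.3; with zero-point energy 19.2; enthalpy 18.3; free energy (harmonic, 1 atm) 30.9; free energy (low modes after Grimme, 1 M) 29.0.

At 298.15 K a move of the standard state from 1 atm to 1 M takes 1.9 kcal/mol (RT ln 24.46) off both free-energy barriers: two molecules become one saddle point in each reaction. The low modes' treatment after Grimme moves the first reaction's barrier by +0.4 and the second's by 0.0 kcal/mol in the last step, apart from the standard state.

For the ring closure, with carbon and nitrogen alone at its new bonds, the first reaction's zero-point step, +1.8 kcal/mol, lies between the first and the last tenth of the 528 reactions from two molecules with no hydrogen among the atoms whose bonds form or break: median +1.4, first and last tenth +0.3 and +2.2 kcal/mol. H13 goes from N13 to N10, and among the 206 reactions from two molecules, where a hydrogen goes from nitrogen to nitrogen, the zero-point step has a median of -0.1 and its first and last tenth at -1.5 and +1.5 kcal/mol: the second reaction's, -1.1 kcal/mol, lies between these two tenths.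

Computed for both, adding zero-point energy moves the second reaction's barrier by -1.1 and the first reaction's by +1.8 kcal/mol: the second reaction's step is the lower by 2.9 kcal/mol. In the stretches of the bonds to hydrogen, above 2,500 cm-1 the first reaction has eleven modes in the two separate molecules and eleven at the saddle point, the second seven and six; in both the first count equals the number of bonds to hydrogen atoms. Weighed part by part in the calculation, the modes above 2,500 cm-1 move the first reaction's barrier by -0.1 and the second's by -4.6 kcal/mol: the second reaction's part is the lower by 4.5 kcal/mol; all other modes together move the first's by +1.9 and the second's by +3.5 kcal/mol. Across pairs of reactions set side by side in the same way, the zero-point step is the lower where a hydrogen is among the atoms whose bonds form or break, as in 72 of 100 pairs of this kind. The modes above 2,500 cm-1 are the stretches of the bonds to hydrogen; in the second reaction the hydrogen whose bond breaks has no such stretch at the saddle point, and that stretch's zero-point energy comes off the barrier.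

For the ring closure of the diazo compound and the addition with its hydrogen transfer, in electronic energy the second reaction's barrier is the higher by 2.6 kcal/mol; in free energy (low modes after Grimme, 1 M) the first reaction's is, by 1.2 kcal/mol: the order has turned round.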